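What can be trusted before any calculation is the drawing, so start there. The nitrone `C/[CH:6]=[N+:8](/C)[O-:4]` carries a methyl group and a hydrogen on C6 and a methyl group on N8; N8 bears a formal positive charge and O4 a formal negative one. The alkyne `c1coc([C:2]#[CH:3])c1` has a furan ring on C2, joined through the ring carbon next to the furan oxygen, while C3 carries only a hydrogen. The two carbons of the triple bond carry different groups, and that opens a fork.

What has to be known is which atom meets which. Two pairings exist. In `C/[CH:6]=[N+:8](/C)[O-:4].c1coc([C:2]#[CH:3])c1>>C[C@@H:6]1[N:8](C)[O:4][C:2](c2ccco2)=[CH:3]1`, C6-C3 and O4-C2 form, and C2, the substituted carbon, ends up bonded to oxygen: this is the substituted carbon at oxygen path. In `C/[CH:6]=[N+:8](/C)[O-:4].c1coc([C:2]#[CH:3])c1>>C[C@H:6]1[N:8](C)[O:4][CH:3]=[C:2]1c1ccco1`, C6-C2 and O4-C3 form, and C2 ends up bonded to C6: this is the substituted carbon at carbon path. Both products hold a ring of five atoms, made of C6, N8, O4, C2 and C3, and in both C6-N8 drops to a single bond and C2-C3 to a double bond.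

The drawings settle no more than that. To ask how far a bond has come requires a measure, and one is fixed here: bond orders are Wiberg bond orders in the IAO basis, at B3LYP-D3(BJ)/def2-SVP. How long are the new bonds at each transition state, how far have they come, and how high is each barrier?

Take the substituted carbon at oxygen path. Its reacting atoms form a ring of five atoms at the saddle point, and the optimised structure has C6-C3 at 2.12 Å and O4-C2 at 2.31 Å at the transition state of the substituted carbon at oxygen path. How far have the forming bonds travelled at that point? On average the two forming bonds stand at 30% of their change in bond order.

The substituted carbon at carbon path needs the same two answers. Again the reacting atoms form a ring of five atoms, and the saddle point has C6-C2 at 2.28 Å and O4-C3 at 2.04 Å at the transition state of the substituted carbon at carbon path. And the bond orders there? On average the two forming bonds stand at 31% of their change in bond order.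

Distances and shares of bond order say nothing yet about energy, so now the energies. Unless something else is named, an energy here is an electronic energy at ωB97M-V/def2-TZVP on geometries from B3LYP-D3(BJ)/def2-SVP in the gas phase and a barrier is counted from the separated molecules. How high does each barrier stand? In the calculation, going from the substituted carbon at oxygen path to the substituted carbon at carbon path lowers the barrier in electronic energy above the separated molecules at ωB97M-V/def2-TZVP//B3LYP-D3(BJ)/def2-SVP in the gas phase by 3.0 kcal/mol, from 14.6 kcal/mol to 11.6 kcal/mol. With both numbers in place, the verdict can be read: the substituted carbon at carbon path is favoured over the substituted carbon at oxygen path, of the paths computed.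

A sceptic still wants to see what separates the two transition states, one question at a time. Does the overall progress of the bonds differ? The mean share of their change in bond order that the two forming bonds have made at the transition state of the substituted carbon at oxygen path, 30%, and that at the transition state of the substituted carbon at carbon path, 31%, are about the same. Where do the saddle points lie on their paths? The transition state is early in both paths. Do the two new bonds of each path keep pace with each other? The synchronicity at the transition state of the substituted carbon at carbon path, 0.96, is larger than that at the transition state of the substituted carbon at oxygen path, 0.74. Looking inside each structure, at the transition state of the substituted carbon at oxygen path, O4-C2 is less advanced than C6-C3, whereas at the transition state of the substituted carbon at carbon path, O4-C3 and C6-C2 are about equally far along.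

What of the two products? The reaction energy in electronic energy between the separate, relaxed molecules of the two sides at ωB97M-V/def2-TZVP//B3LYP-D3(BJ)/def2-SVP in the gas phase on the substituted carbon at carbon path, -51.1 kcal/mol, is lower than that on the substituted carbon at oxygen path, -48.8 kcal/mol.

One check remains on the barriers: how do they read at the level of the geometries? The barrier in electronic energy above the separated molecules at B3LYP-D3(BJ)/def2-SVP in the gas phase on the substituted carbon at oxygen path, 8.8 kcal/mol, is higher than that on the substituted carbon at carbon path, 6.4 kcal/mol.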